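`c1sccc1-c1ccc(cc1)-c1nc(on1)-c1c(OC[CH:2]=[CH2:9])[c:6]cc(N)c1`

A: Look at the ring. C6 is the radical carbon, and the ring carbon next to it bears the ether oxygen. That oxygen carries the allyl group, with C2 and C9 as its alkene carbons and C9 as the methylene end. The oxadiazole sits on the other neighbour of the oxygen-bearing carbon, and the amino group stands on a ring carbon that touches neither.

B: And the step as drawn?

A: `c1sccc1-c1ccc(cc1)-c1nc(on1)-c1c(OC[CH:2]=[CH2:9])[c:6]cc(N)c1>>c1[c:6]2c(OC[CH:2][CH2:9]2)c(-c2onc(n2)-c2ccc(cc2)-c2ccsc2)cc1N`. C9-C6 forms and C9-C2 becomes single, which leaves the radical on C2.

A: The reaction is a six-membered ring closure by an aryl radical onto an allyl group.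

B: What would one expect from the structures alone?

A: The forecaster reasoned that the unpaired electron in its in-plane orbital would make C6 very reactive. Trading an alkene pi bond for a strong carbon-carbon sigma bond should be strongly exothermic, so the transition state should be early, with a long forming bond.

B: And what would cost energy?

A: The short tether should add a penalty over intermolecular aryl radical addition. The chain would have to twist for the alkene to present its pi orbital to the radical lobe. Freezing the rotors of the chain should add a further cost.

B: Then the geometry. How do the two bonds look?

A: The alkene carbons show C9-C2 measuring 1.32 Å at the reactant end. The optimised structure of the saddle point has C9-C6 of length 2.32 Å at the saddle point, with a C9-C2 separation of 1.34 Å in the transition structure. The forecast of 2.29 Å for C9-C6 proved 0.03 Å too short.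

B: And the new ring?

A: The product shows a C9-C6 separation of 1.51 Å at the path's end and C9-C2 measuring 1.49 Å at the path's end.

B: How high is the climb?

A: Both energies and geometries rest on a neural network potential, OrbMol v2. Barriers start from the path's first minimum, as gas-phase free energy (298 K and 1 atm, Grimme's treatment of low modes). The calculation puts the step at an 8.5 kcal/mol barrier. On the height, the blind forecast of 9.0 kcal/mol for the barrier proved 0.5 kcal/mol too high. The path started from one starting conformer.

B: Where does the product lie?

A: The closure comes with a reaction energy of -35.8 kcal/mol, between the minima at either end. The potential was trained to match ωB97M-V/def2-TZVPD.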